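A: Read the drawn reactant `CC[N:2]1[CH2:9][CH2:4][C:5]1=O` atom by atom. An ethyl group sits on N2, and the carbonyl oxygen sits on C5. N2 and C5 are bonded to each other. C4 and C9 are plain methylene carbons. C9 is bonded to N2, C4 is bonded to C5, and C4 and C9 are bonded to each other.

B: How large is the ring?

A: The ring of the reactant has four atoms.

B: Which bonds must change to reach the products?

A: C4-C5 breaks and C9-N2 breaks. N2-C5 rises to a double bond in `CC[N:2]=[C:5]=O`, and C4-C9 rises to a double bond in `C=C`. The ethyl group stays on N2 and the oxygen stays on C5 on both sides of the arrow.

The step drawn here, read from left to right, is a [2+2] cycloreversion of a beta-lactam to an alkene and an isocyanate.

B: Two ring bonds have to go. What would one look for from the structures alone, before any energy?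

A: The forecaster reasoned from the reverse direction. In that direction the alkene should attach at the central carbon of the isocyanate. C5 would be the electrophilic site there, so the bond to C5 should form first and the nitrogen-carbon bond should close last.

B: And running that film backwards?

A: C9-N2 should then loosen first, and C4-C5 should hold on until the nitrogen has largely pulled away. The forecaster thought that the nitrogen lone pair would feed electron density toward C5 and the oxygen as C9-N2 stretched.

B: What shape of path would come from such an ordering?

A: The forecaster expected a path in two stages through one saddle. The stretch of C9-N2 should carry the ascent, and the cleavage of C4-C5 should complete the descent.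

B: And where would the saddle sit?

A: The forecaster judged the step endothermic on electronic energy. It concluded that the saddle should sit late with both ring bonds stretched.

B: And the height?

A: The forecaster reasoned that the barrier would carry the cost of breaking a carbon-nitrogen bond and a carbon-carbon bond in one event.

B: Now the calculation. What are its terms?

A: The level is B3LYP-D3(BJ)/def2-SVP in the gas phase and the energies are given in electronic energy, unless something else is named; a barrier is counted from the minimum at the reactant end of the path. Bond orders are Wiberg bond orders in the IAO basis.

B: What is there to look at on the climb?

A: The two ring bonds. At 24% of the stretch of the path in which the bonds change the electronic energy at B3LYP-D3(BJ)/def2-SVP in the gas phase is 36.0 kcal/mol above the minimum at the reactant end of the path, with C4-C5 at 1.57 Å (bond order 0.88), C9-N2 at 1.93 Å (0.77).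

B: Where does the top come?

A: The transition state comes at 65% of the stretch of the path in which the bonds change.

B: What do the ring bonds look like at that saddle?

A: At 65% of the stretch of the path in which the bonds change the electronic energy at B3LYP-D3(BJ)/def2-SVP in the gas phase is 58.6 kcal/mol above the minimum at the reactant end of the path, with C4-C5 at 1.94 Å (bond order 0.42), C9-N2 at 2.22 Å (0.24).

B: How high is that, counted as a barrier?

A: The calculation puts the step at a barrier in electronic energy above the minimum at the reactant end of the path at B3LYP-D3(BJ)/def2-SVP in the gas phase that comes to 58.6 kcal/mol. Beside it stands a barrier in electronic energy above the minimum at the reactant end of the path at ωB97M-V/def2-TZVP//B3LYP-D3(BJ)/def2-SVP in the gas phase that comes to 60.5 kcal/mol. On the height, the blind forecast of 55.0 kcal/mol for the barrier in electronic energy above the minimum at the reactant end of the path at B3LYP-D3(BJ)/def2-SVP in the gas phase was 3.6 kcal/mol too low. The blind forecast that the transition state would be late holds: judged by how far the bond changes have come, the transition state is late.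

B: Do the two ring bonds change together or one after the other?

A: C9-N2 is half changed at 50% of the stretch of the path in which the bonds change, and C4-C5 is half changed at 62% of that stretch. At the transition state, C4-C5 is less advanced than C9-N2. Concerning the sequence, the blind forecast that C9-N2 would change before C4-C5 along the path has the numbers leaning its way: they put C9-N2 ahead, though not by enough on every measure for a firm call. As for the shape of the path, the forecast that the path would run in two stages does not hold: along the path the bonds change in one stage.

B: What stands on the far side of the saddle?

A: Past the saddle, at 96% of the stretch of the path in which the bonds change the electronic energy at B3LYP-D3(BJ)/def2-SVP in the gas phase is 46.0 kcal/mol above the minimum at the reactant end of the path, with C4-C5 at 2.28 Å (bond order 0.09), C9-N2 at 2.38 Å (0.03). At 96% of that stretch the path is not yet at its end: the energy there lies 31.4 kcal/mol above the minimum at the product end of the path. The step carries a reaction energy in electronic energy between the minima at the two ends of the path at B3LYP-D3(BJ)/def2-SVP in the gas phase that comes to 14.6 kcal/mol.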